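Which bonds have to be made and broken in `COC(=O)[C:6]1=[C:3](C2CC2)[CH2:2][C:4](=O)[O:9][CH2:1]1>>COC(=O)[C:6]([C:3](C1CC1)=[CH2:2])=[CH2:1].O=[C:4]=[O:9]`? The step drawn here, read from left to right, is a retro-hetero-Diels-Alder loss of carbon dioxide from a 3,6-dihydro-2-pyranone to a diene. Two bonds break, C2-C4 and C1-O9, and no new link appears between atoms that stand apart in the reactant. What are you looking at on the left? It is a six-membered ring, and you can walk round it by the labels: C6, C3, C2, C4, O9, C1, and back to C6. Its one ring double bond joins C6 and C3. What sits on those two carbons? C6 carries the methyl ester group and C3 carries the cyclopropyl group. C2 is a methylene group between C3 and C4. C4 is the carbonyl carbon of the ring ester: it holds the carbonyl oxygen and the ring oxygen O9. C1 is a second methylene group, between O9 and C6. Each breaking bond therefore has a methylene carbon at one end: C2-C4 is a carbon-carbon bond and C1-O9 a carbon-oxygen bond. What happens to the bonds that stay? Four of them change their order. C2-C3 rises to a double bond. C6-C1 rises to a double bond. C3-C6 drops to a single bond. O9-C4 rises to a double bond. And what comes out? The six-membered ring is gone and you have two molecules. In the diene, C2 and C1 are now methylene ends, with the cyclopropyl group on C3 and the methyl ester group on C6. In carbon dioxide, C4 bears O9 and the former carbonyl oxygen, each by a double bond. Electronic energies in the gas phase, barriers from the reactant at its lowest located minimum; both levels on geometries from B3LYP-D3(BJ)/def2-SVP. This step's barrier is 37.9 kcal/mol at B3LYP-D3(BJ)/def2-SVP and 42.9 kcal/mol at ωB97M-V/def2-TZVP: it moves by +5.0 kcal/mol. The 476 steps of its class computed alike show +5.8 kcal/mol in the median for that change, eight of ten between +4.9 kcal/mol and +7.3 kcal/mol: this step lies inside that span. In eight of ten or more of these steps the class's median, added to the barrier at B3LYP-D3(BJ)/def2-SVP, gave the barrier at ωB97M-V/def2-TZVP to within 1.5 kcal/mol: on a next step of the class computed alike allow for that much. Tried on this step: 43.7 kcal/mol expected, 42.9 kcal/mol found at ωB97M-V/def2-TZVP: off by 0.8 kcal/mol, inside the allowance.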